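How high is the barrier of this step, and how far does the number differ from one level of theory to the next?

The bonds to make and break can be read off the reaction itself, `CC[C:8](=[O:5])/[CH:6]=[C:1](/C)[O:2][C:9](=O)c1ccc(Br)cc1>>CC/[C:8]([O:5][C:9](=O)c1ccc(Br)cc1)=[CH:6]/[C:1](C)=[O:2]`: O5-C9 forms and O2-C9 breaks. Let us go through the drawing patiently. C9 is the carbonyl carbon of the acyl group, the one that carries the brominated benzene ring. On the left it is bonded to O2, and O2 is bonded to C1, which carries a methyl group. O5 is the carbonyl oxygen on C8, which carries an ethyl group, and C6 links C1 to C8. On the right the drawing shows the other bonds rearranged: C6-C1 drops to a single bond and C8-C6 rises to a double bond, while O5-C8 drops to a single bond and C1-O2 rises to a double bond. As drawn, from left to right, this step is a 1,5-shift of an acyl group between the two oxygens of an enol ester of a 1,3-dicarbonyl compound.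

Now to your question. The saddle point and the minima on both sides were optimised at B3LYP-D3(BJ)/def2-SVP, and every other level here is a single point on those geometries. Two things are open. What does going to another level do to the barrier? And how high is the barrier at each level? For all that comes now, energies are given in electronic energy at B3LYP-D3(BJ)/def2-SVP in the gas phase, unless something else is named, and a barrier is counted from the reactant at its lowest located minimum.

Of the two other levels, B3LYP-D3(BJ)/6-31G(d) differs from the geometry's own level in the basis set alone. As computed, in electronic energy in the gas phase, the change from B3LYP-D3(BJ)/def2-SVP to B3LYP-D3(BJ)/6-31G(d)//B3LYP-D3(BJ)/def2-SVP moves the barrier, counted from the reactant at its lowest located minimum, by 0.8 kcal/mol, which counts as about the same. The level M06-2X/def2-TZVP has another functional and another basis set. For this one, the calculation has it that in electronic energy in the gas phase, the change from B3LYP-D3(BJ)/def2-SVP to M06-2X/def2-TZVP//B3LYP-D3(BJ)/def2-SVP raises the barrier, counted from the reactant at its lowest located minimum, by 3.2 kcal/mol.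

Now the heights themselves, starting from the geometry's own level. In the calculation, keeping the structures of the saddle point and of the minima on both sides as B3LYP-D3(BJ)/def2-SVP gave them, the barrier in electronic energy above the reactant at its lowest located minimum in the gas phase is 15.3 kcal/mol at B3LYP-D3(BJ)/def2-SVP, 14.5 kcal/mol at B3LYP-D3(BJ)/6-31G(d) and 18.5 kcal/mol at M06-2X/def2-TZVP.

The two ends of the step come next, in the same order of levels. The step comes out with a reaction energy in electronic energy between the separate, relaxed molecules of the two sides at B3LYP-D3(BJ)/def2-SVP in the gas phase that comes to 0.5 kcal/mol. Next stands a reaction energy in electronic energy between the separate, relaxed molecules of the two sides at B3LYP-D3(BJ)/6-31G(d)//B3LYP-D3(BJ)/def2-SVP in the gas phase that comes to 0.2 kcal/mol. The list closes with a reaction energy in electronic energy between the separate, relaxed molecules of the two sides at M06-2X/def2-TZVP//B3LYP-D3(BJ)/def2-SVP in the gas phase that comes to 0.5 kcal/mol.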